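Before anything moves, let us see what sits where. In `F/[CH:7]=[CH:1]/[CH:8]=[CH2:5]` fluorine sits on C7, at one end of the four-carbon chain, and C5 at the other end is a methylene end. In `O=C(C(F)(F)F)[C:9]1=[CH:6]CCC1` the ring carbon C9 carries a carbonyl group, and that carbonyl group bears a trifluoromethyl group. Its double-bond neighbour C6 is a ring carbon with one hydrogen. The whole step, as we draw it on the board, runs `F/[CH:7]=[CH:1]/[CH:8]=[CH2:5].O=C(C(F)(F)F)[C:9]1=[CH:6]CCC1>>O=C(C(F)(F)F)[C@:9]12CCC[C@H:6]1[C@@H:7](F)[CH:1]=[CH:8][CH2:5]2`.

Reading the two sides against each other, we see that C5-C9 forms and C7-C6 forms. C8-C1 rises to a double bond, and C5-C8, C1-C7 and C9-C6 each drop to a single bond. As drawn, from left to right, this step is a Diels-Alder reaction. The ring that holds the reacting double bond sits under the diene's two inner atoms, and the group on that ring's reacting carbon points away from them. At the saddle point the reacting atoms form a ring of six atoms.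

So we have one saddle point, and now we want its height. How high is it? And when a colleague asks for the barrier, which of several correct numbers do we hand over? How far apart do those numbers stand?

We begin by fixing our terms: the setting, unless another is named: electronic energy, ωB97M-V/def2-TZVP//B3LYP-D3(BJ)/def2-SVP, the gas phase, with a barrier measured from the separated molecules. The calculation gives this saddle point a barrier of 17.5 kcal/mol in electronic energy above the separated molecules at ωB97M-V/def2-TZVP//B3LYP-D3(BJ)/def2-SVP in the gas phase.

Now we add terms one at a time and watch the number on the board. Zero-point energy is the energy that every vibration of a molecule retains in its lowest quantum state. With that term in place, the step shows a barrier of 19.5 kcal/mol in electronic energy with zero-point energy above the separated molecules at ωB97M-V/def2-TZVP//B3LYP-D3(BJ)/def2-SVP in the gas phase. Enthalpy takes the next place on our list, and here the step has a barrier of 18.5 kcal/mol in enthalpy above the separated molecules at ωB97M-V/def2-TZVP//B3LYP-D3(BJ)/def2-SVP in the gas phase. For this saddle point, the barrier, counted from the separated molecules, moves by 1.0 kcal/mol when enthalpy takes the place of electronic energy at B3LYP-D3(BJ)/def2-SVP in the gas phase: the two values count as about the same.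

Free energy comes next, and we write down a barrier of 33.7 kcal/mol in free energy (harmonic, 1 atm) above the separated molecules at ωB97M-V/def2-TZVP//B3LYP-D3(BJ)/def2-SVP in the gas phase. For the same pair of molecules, the barrier, counted from the separated molecules, rises by 16.2 kcal/mol when free energy (harmonic, 1 atm) takes the place of electronic energy at B3LYP-D3(BJ)/def2-SVP in the gas phase. Two choices remain on the board, the treatment of the low modes and the standard state. Treating the low modes differently, we arrive at a barrier of 34.0 kcal/mol in free energy (low modes after Grimme, 1 atm) above the separated molecules at ωB97M-V/def2-TZVP//B3LYP-D3(BJ)/def2-SVP in the gas phase. Changing the standard state brings us to a barrier of 31.8 kcal/mol in free energy (harmonic, 1 M) above the separated molecules at ωB97M-V/def2-TZVP//B3LYP-D3(BJ)/def2-SVP in the gas phase. With both choices made, the step carries a barrier of 32.1 kcal/mol in free energy (low modes after Grimme, 1 M) above the separated molecules at ωB97M-V/def2-TZVP//B3LYP-D3(BJ)/def2-SVP in the gas phase.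

Where does the step lead, once the two new bonds stand? The path has a reaction energy that comes to -39.5 kcal/mol in electronic energy between the minima at the two ends of the path at ωB97M-V/def2-TZVP//B3LYP-D3(BJ)/def2-SVP in the gas phase. It also shows a reaction energy that comes to -34.7 kcal/mol in electronic energy between the minima at the two ends of the path at B3LYP-D3(BJ)/def2-SVP in the gas phase.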